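On seeing `C#[C:2][CH:3](C)[NH2:7]` and `[CH2:4]=[NH:1]` side by side, the forecaster pictured a single cyclic handover of two groups from one molecule to the other. The drawn structures allow that reading. The reacting atoms N1, C4, C2, C3, N7 and H7 can be laid out as a ring of six. C4-C2 forms and N1-H7 forms. C2-C3 breaks and H7-N7 breaks. To fix the names, partner A is `C#[C:2][CH:3](C)[NH2:7]`, which bears C2, C3, N7 and H7, and partner B is `[CH2:4]=[NH:1]`, which bears N1 and C4.

The forecaster reasoned that the two sides of the equation would differ little in energy. It reasoned that a step of this kind should place its transition state midway between reactants and products. The forecaster thought the cost would lie chiefly in breaking the carbon-carbon bond, because a migrating carbon was expected to have to bridge two centres at once. The forecaster argued that the linear alkynyl carbon could bind to both neighbours at once, and that the lone pair on the amine nitrogen would assist the departure. On balance it still expected a high barrier. The forecaster assumed that the breaking carbon-carbon bond would be strongly stretched at the transition state. The hydrogen transfer was thought to be the less demanding part, and its breaking bond was expected to stand about midway through its change.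

The geometry comes first. The bond that joins the alkynyl carbon to the amine-bearing carbon starts from a C2-C3 distance of 1.48 Å at the reactant end of the path, and the optimised saddle point has a C2-C3 distance of 1.75 Å at the transition state. On that length, the forecast of 2.15 Å for C2-C3 came out 0.40 Å too long. The new carbon-carbon contact on the other side of C2 appears as a C4-C2 distance of 1.71 Å. For the migrating hydrogen the calculation finds an H7-N7 distance of 1.24 Å, beside an N1-H7 distance of 1.30 Å. The forecast of 1.25 Å for H7-N7 came out 0.01 Å too long, which counts as a hit. The saddle point carries a single imaginary frequency of 1276i cm-1; within that mode, N1-H7 makes up 52% of the stretching of the four forming and breaking bonds in the imaginary mode, and H7-N7 makes up 47% of the stretching of the four forming and breaking bonds in the imaginary mode.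

How far each bond has come is a question of bond orders, and a convention is needed: by bond order is meant the Wiberg bond order in the IAO basis, by charge the IAO charge, at B3LYP-D3(BJ)/def2-SVP. On the carbon side, C4-C2 has covered 68% of the way to its product bond order at the transition state, while C2-C3 has covered 36% of the way to its product bond order. On the hydrogen side, at the transition state, H7-N7 and N1-H7 are about equally far along. Over the whole set, the four forming and breaking bonds have made 49% of their change in bond order on average at the transition state. Regarding the position of the saddle point, the blind forecast that the transition state would be central holds: this is a central transition state.

The energies remain, and they too need a convention: unless something else is named, an energy here is an electronic energy at M06-2X/def2-TZVP on geometries from B3LYP-D3(BJ)/def2-SVP in the gas phase, and a barrier is counted from the separated molecules. A split of the barrier into contributions of the two molecules is available at the level of the geometries. Bending and stretching the amine takes 50.1 kcal/mol of electronic energy to distort partner A into its transition-state shape at B3LYP-D3(BJ)/def2-SVP in the gas phase. The imine requires 20.7 kcal/mol of electronic energy to distort partner B into its transition-state shape at B3LYP-D3(BJ)/def2-SVP in the gas phase. Against these costs stands an electronic interaction energy of -32.0 kcal/mol between the two distorted partners at the transition state at B3LYP-D3(BJ)/def2-SVP in the gas phase. The result at that level is a barrier in electronic energy above the separated molecules at B3LYP-D3(BJ)/def2-SVP in the gas phase that comes to 38.9 kcal/mol. Between the two sides of the equation the calculation gives a -3.7 kcal/mol reaction energy in electronic energy between the separate, relaxed molecules of the two sides at M06-2X/def2-TZVP//B3LYP-D3(BJ)/def2-SVP in the gas phase. The single-point energies on the same geometries yield a barrier in electronic energy above the separated molecules at M06-2X/def2-TZVP//B3LYP-D3(BJ)/def2-SVP in the gas phase that comes to 50.5 kcal/mol. As to the height of this climb, the blind forecast of 36.0 kcal/mol for the barrier in electronic energy above the separated molecules at M06-2X/def2-TZVP//B3LYP-D3(BJ)/def2-SVP in the gas phase came out 14.5 kcal/mol too low.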